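`CS(=O)(=O)[C:5]([CH:3]=[CH2:6])=[CH2:4].FC(F)[CH:1]=[O:8]`

Both reactions start from one diene, `[CH2:6]=[CH:3][C:5](=[CH2:4])S(C)(=O)=O`. A methylsulfonyl group sits on its inner carbon C5, with the methylene end C4 directly attached to C5 and the other methylene end C6 joined through C3. The partner is an aldehyde with carbonyl carbon C1 and oxygen O8: `[O:8]=[CH:1]C(F)F`, where C1 bears a difluoromethyl group, or `[O:8]=[CH:1]c1ccccc1Cl`, where C1 bears a 2-chlorophenyl group.

The reaction as drawn for the difluoromethyl member is `CS(=O)(=O)[C:5]([CH:3]=[CH2:6])=[CH2:4].FC(F)[CH:1]=[O:8]>>CS(=O)(=O)[C:5]1=[CH:3][CH2:6][C@H:1](C(F)F)[O:8][CH2:4]1`. Two bonds form, C6-C1 and C4-O8, and a ring of six atoms closes in the product. In the same step C3-C5 rises to a double bond, C6-C3 drops to a single bond, C5-C4 drops to a single bond and C1-O8 drops to a single bond. The one group that differs stands directly on C1, an atom that gains a bond.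

What does that change do to the barrier? From these structures the forecaster reasoned that the two fluorines would make C1 strongly electrophilic. It reasoned that this aldehyde would sit high in energy and react eagerly. The 2-chlorophenyl ring should conjugate with the carbonyl and stabilise the reactant. The ortho chlorine should cost further energy near C1. The forecaster expected the difluoromethyl member to have the lower barrier by a clear gap.

Unless the sentence names something else, read every energy as electronic energy at ωB97M-V/def2-TZVP on geometries from B3LYP-D3(BJ)/def2-SVP in the gas phase and every barrier as measured from the separated molecules. The blind forecast that the difluoromethyl member would have the lower barrier holds: the barrier in electronic energy above the separated molecules at ωB97M-V/def2-TZVP//B3LYP-D3(BJ)/def2-SVP in the gas phase for the difluoromethyl member, 15.8 kcal/mol, is lower than that for the 2-chlorophenyl member, 17.8 kcal/mol. As for the size of the difference, the blind forecast of 4.0 kcal/mol for the gap by which the difluoromethyl member would lie below the other, both barriers taken in electronic energy above the separated molecules at ωB97M-V/def2-TZVP//B3LYP-D3(BJ)/def2-SVP in the gas phase, came out 2.0 kcal/mol too large, which counts as a hit. Member against member, the barrier in electronic energy above the separated molecules at ωB97M-V/def2-TZVP//B3LYP-D3(BJ)/def2-SVP in the gas phase of the difluoromethyl member lies 2.0 kcal/mol below that of the 2-chlorophenyl member.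

What do the two transition states look like? In both members the reacting atoms form a ring of six atoms, in an endo arrangement. Bond orders are Wiberg bond orders in the IAO basis and charges are IAO charges, at B3LYP-D3(BJ)/def2-SVP. How far have the two forming bonds come? The mean share of their change in bond order that the two forming bonds have made at the transition state of the 2-chlorophenyl member, 44%, is larger than that at the transition state of the difluoromethyl member, 38%. On the path, the transition state of the difluoromethyl member is early, and the transition state of the 2-chlorophenyl member is central.

What charge stands on C1, the atom bearing the changed group? The charge on C1 at the transition state of the difluoromethyl member, 0.13 e, is more negative than that at the transition state of the 2-chlorophenyl member, 0.17 e. Turning to the two diene ends and the balance of the bonds, the two members are about the same in the charge on C6, the charge on C4 and the synchronicity, all at the transition state.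

Where does the step end? The reaction energy in electronic energy between the separate, relaxed molecules of the two sides at ωB97M-V/def2-TZVP//B3LYP-D3(BJ)/def2-SVP in the gas phase for the 2-chlorophenyl member, -29.5 kcal/mol, is higher than that for the difluoromethyl member, -35.3 kcal/mol.

That leaves the carbonyl oxygen. The charge on O8 at the transition state of the 2-chlorophenyl member, -0.40 e, is more positive than that at the transition state of the difluoromethyl member, -0.44 e. Does the charge on O8 go along with the barrier here?

In this pair the lower barrier in electronic energy above the separated molecules at ωB97M-V/def2-TZVP//B3LYP-D3(BJ)/def2-SVP in the gas phase goes with the more negative charge on O8 at the transition state.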